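`Clc1ccc([CH:8]=[N+:2]=[N-:4])cc1.c1cc(C[C:1]#[CH:9])co1`

Student: If I change the group on C8, what happens to the barrier of this ring closure, and what happens at its transition state?

Tutor: Start from the drawing, before any energy. The 4-chlorophenyl member is `Clc1ccc([CH:8]=[N+:2]=[N-:4])cc1.c1cc(C[C:1]#[CH:9])co1>>Clc1ccc([C@H:8]2[N:2]=[N:4][CH:9]=[C:1]2Cc2ccoc2)cc1`. The dimethylcarbamoyl member replaces one partner with `CN(C)C(=O)[CH:8]=[N+:2]=[N-:4]` and keeps the same alkyne, `[CH:9]#[C:1]Cc1ccoc1`. In both reactions, C8 of the diazo compound bonds to C1 of the alkyne, and N4 bonds to C9. C8-N2 drops to a single bond, and the triple bond C1-C9 becomes a double bond. The product has a ring of five atoms. The furan ring is separated from C1 by a methylene group and is the same in both members.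

The varied group sits directly on C8, an atom that gains a bond in this step. That leaves three things to ask. Does the barrier change? Do the two new bonds grow differently? Does the charge on C8 differ on the way to the transition state?

Begin with the barrier. For this, what follows is electronic energy at ωB97M-V/def2-TZVP on geometries from B3LYP-D3(BJ)/def2-SVP in the gas phase, with each barrier counted from the separated molecules, wherever nothing else is named. In the calculation, going from the dimethylcarbamoyl member to the 4-chlorophenyl member lowers the barrier in electronic energy above the separated molecules at ωB97M-V/def2-TZVP//B3LYP-D3(BJ)/def2-SVP in the gas phase by 1.3 kcal/mol, from 16.9 kcal/mol to 15.6 kcal/mol.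

Now turn to the transition states themselves, where the reacting atoms form a ring of five atoms in each member. For what comes next, charges are IAO charges and bond orders are Wiberg bond orders in the IAO basis, at B3LYP-D3(BJ)/def2-SVP. Where does each saddle point stand on the path? Here, the transition state is early in both members. The dimethylcarbamoyl transition state is s-trans: the carbonyl group on C8 has its oxygen on the side of its bond to C8 away from the double bond C8-N2.

The change sits on C8. The bond to ask about is therefore the one that C8 makes, C8-C1, beside its partner at the other end of the ring, N4-C9. How do these two compare in the 4-chlorophenyl member? The calculation says that C8-C1 and N4-C9 are about equally far along at the transition state of the 4-chlorophenyl member. Set the members side by side, and the two members are about the same in the mean share of their change in bond order that the two forming bonds have made, the charge on N4, the charge on C1, the charge on C9 and the synchronicity, all at the transition state.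

What about the atom that carries the group? At this atom, the charge on C8 at the transition state of the 4-chlorophenyl member, -0.13 e, is more positive than that at the transition state of the dimethylcarbamoyl member, -0.18 e.

Where does the step end? For the finished ring, the reaction energy in electronic energy between the separate, relaxed molecules of the two sides at ωB97M-V/def2-TZVP//B3LYP-D3(BJ)/def2-SVP in the gas phase for the dimethylcarbamoyl member, -53.6 kcal/mol, is higher than that for the 4-chlorophenyl member, -54.8 kcal/mol.

One last look, at the level used for the geometries. There, the barrier in electronic energy above the separated molecules at B3LYP-D3(BJ)/def2-SVP in the gas phase for the dimethylcarbamoyl member, 10.9 kcal/mol, and that for the 4-chlorophenyl member, 10.8 kcal/mol, are about the same.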